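The question is which bonds change in this step, and what barrier the calculation gives for it.

At the reacting atoms of the reactant `C[N+:5](C)(C)[N-:1][C:7](=[O:8])[c:2]1ccc([N+](=O)[O-])cc1`, N5 carries three methyl groups and a formal positive charge, N1 bonded to it carries a formal negative charge, and C7 on the other side of N1 is a carbonyl carbon, double-bonded to O8 and single-bonded to the ring carbon C2. The reaction as drawn is `C[N+:5](C)(C)[N-:1][C:7](=[O:8])[c:2]1ccc([N+](=O)[O-])cc1>>C[N:5](C)C.O=[N+]([O-])c1cc[c:2]([N:1]=[C:7]=[O:8])cc1`. The step drawn here, read from left to right, is a Curtius-type rearrangement of an N-acyl aminimide, the carbon group passing from the acyl carbon to nitrogen as the tertiary amine leaves.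

The reactant is a single neutral molecule, and its six-membered benzene ring bears a nitro group para to C2. Two molecules stand on the right of the arrow. One is trimethylamine, in which N5 is a neutral nitrogen with its three methyl groups. The other is para-nitrophenyl isocyanate, in which N1 is bonded directly to the ring carbon C2 and C7 has double bonds to both N1 and O8. Three drawn bonds are involved: C2-N1 forms, C2-C7 breaks and N1-N5 breaks. C7-N1 rises to a double bond. N1 and N5 both carry no formal charge in the products. C7 ends with two neighbours, N1 and O8, and no bond to the ring.

The level is B3LYP-D3(BJ)/def2-SVP throughout, and the kind of energy is electronic; a barrier is counted from the reactant at its lowest located minimum; the structures are the gas-phase ones throughout, and a solvent model is laid on them in single-point calculations. For this step a barrier of 37.5 kcal/mol in the gas phase stands beside one of 41.8 kcal/mol in a conductor-like polarizable continuum model of acetonitrile; that makes a shift of +4.3 kcal/mol. In the class as counted, 33 steps, this change of medium moves the barrier by +5.1 kcal/mol in the median; +4.3 kcal/mol to +6.0 kcal/mol covers eight of ten steps; this step, itself counted, lies at the lower edge of that span. Turning to a further step of this class, add 5.1 kcal/mol to the value in the gas phase, and the result estimates that step's barrier in the conductor-like model of acetonitrile, the margin being 0.9 kcal/mol (so far does the span reach from its median); the margin takes up the spread of the shift: how near a continuum model comes to a real solvent is another matter. Worked through for this step, 37.5 kcal/mol plus 5.1 kcal/mol equals 42.6 kcal/mol; the calculation in the conductor-like model of acetonitrile gives 41.8 kcal/mol; the gap, 0.8 kcal/mol, lies inside the margin; with nothing added the gap would be 4.3 kcal/mol.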